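Notes to self, aziridine ketone rearrangement. In `O=[C:7]1C[C@H]2[NH:3][C@H:4]21>>O=[C:7]1C[C@H]2[NH+:3]1[CH-:4]2` one bond forms, C7-N3, and one bond breaks, C7-C4. Which other reactions change the same bonds, and how high do their barriers lie? That is the question to come back to below, once the case itself is clear.

Structures as drawn. The reactant `O=[C:7]1C[C@H]2[NH:3][C@H:4]21` is a four-membered ring ketone fused to a three-membered ring that holds the nitrogen. C7 is the ketone carbon, C4 is the ring carbon next to it, and N3 sits on C4. In the product `O=[C:7]1C[C@H]2[NH+:3]1[CH-:4]2` C7 is bonded to N3, and C4 has let go of C7. N3 now carries a formal positive charge, C4 a formal negative charge. So the acyl carbon hops from C4 to its neighbour N3, a shift over one position, and the reacting atoms C7, N3 and C4 make up a ring of three atoms at the transition state. N3-C4 is drawn single on both sides; I leave it at that.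

What does the hop cost, and where does the product land? For the bookkeeping: energies are given in electronic energy at ωB97M-V/def2-TZVP//B3LYP-D3(BJ)/def2-SVP in the gas phase, unless something else is named, and a barrier is counted from the minimum at the reactant end of the path. For this reaction the calculation finds a barrier of 52.8 kcal/mol in electronic energy above the minimum at the reactant end of the path at ωB97M-V/def2-TZVP//B3LYP-D3(BJ)/def2-SVP in the gas phase. The charge-separated product comes with a reaction energy of 44.7 kcal/mol in electronic energy between the minima at the two ends of the path at ωB97M-V/def2-TZVP//B3LYP-D3(BJ)/def2-SVP in the gas phase. As for where along the path the top sits, the saddle point is late.

Now back to the opening question: what could I have said about this barrier from relatives alone? What makes them one class, and how many were counted?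

The class is defined by the bonds that form, break and change their bond order (C7-N3 forms, C7-C4 breaks, and N3-C4 changes its bond order), by one reactant molecule and by the data set of Grambow, Pattanaik and Green, computed anew at B3LYP-D3(BJ)/def2-SVP; nothing else is shared by rule. The numbers of the class are counted over 49 of the reactions of this class from the data set of Grambow, Pattanaik and Green that we have computed anew, drawn by lot, each with a path of our own that joins its two ends.

The anchor is a median barrier of the class of 58.4 kcal/mol in electronic energy above the minimum at the reactant end of the path. Toward the bottom of the spread stands a 10th-percentile barrier of the class of 50.4 kcal/mol. For the energy change from end to end, the card has a median reaction energy of the class of 20.3 kcal/mol in electronic energy.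

How does the card do for my case when my case is taken out? Here the class card's estimate of 58.4 kcal/mol for the barrier in electronic energy above the minimum at the reactant end of the path at ωB97M-V/def2-TZVP//B3LYP-D3(BJ)/def2-SVP in the gas phase, made without this reaction, came out 5.6 kcal/mol too high. How good is this kind of estimate over the sample? The test that leaves members out gives a mean absolute error of 6.3 kcal/mol for the card's own estimate of the barrier in electronic energy (the median of the other members), each member left out in turn. Also worth noting, for 45% of the members the left-out estimate lies within two kcal/mol of the calculated barrier.

Lengths, for picturing the saddle point. How stretched is the breaking bond among the relatives? The spread runs from a 10th-percentile C7-C4 length of 1.69 Å at the transition states of the class to a 90th-percentile C7-C4 length of 2.01 Å. The optimised saddle point of this reaction has C7-N3 at 1.58 Å and C7-C4 at 1.99 Å at the transition state. For the breaking bond, the class card's estimate of 1.80 Å for C7-C4 at the transition state, made without this reaction, came out 0.19 Å too short. For the forming bond, the class card's estimate of 1.85 Å for C7-N3 at the transition state, made without this reaction, came out 0.27 Å too long.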